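As drawn in `C[Si](C)(C)C[C:2]([N-:9][N+:4]#[C:6]C)=[O:7]>>C[Si](C)(C)C[c:2]1[n:9][n:4][c:6](C)[o:7]1`, the carbonyl carbon C2 carries a trimethylsilylmethyl group and the nitrile carbon C6 carries a methyl group. The methylene carbon of that group is attached directly to C2, and it bears the silicon atom, which has three methyl groups of its own. The step drawn here, read from left to right, is a ring closure of an N-acyl nitrile imine to a 1,3,4-oxadiazole.

The reactant `C[C:6]#[N+:4][N-:9][C:2](=[O:7])C[Si](C)(C)C` is an open chain whose reacting atoms run in the order O7, C2, N9, N4, C6. O7 is doubly bonded to C2, and C2 is singly bonded to N9. N9 carries a formal negative charge, and its neighbour N4 carries a formal positive charge, so the molecule is neutral overall. N4 is triply bonded to C6. The two ends of the chain are O7 and C6, and in the reactant these two atoms share no bond.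

One bond forms in this step: C6-O7, which joins the two ends of the chain. No bond breaks, no hydrogen atom moves, and reactant and product are isomers. The three other changes are changes of order within the chain. C2-O7 drops to a single bond. N9-C2 rises to a double bond. C6-N4, a triple bond in the reactant, drops to a double bond.

The product `C[c:6]1[n:4][n:9][c:2](C[Si](C)(C)C)[o:7]1` holds a new five-membered ring, and its drawing carries no formal charges. O7 now bears C2 and C6, C2 keeps the trimethylsilylmethyl group, and C6 keeps the methyl group.

Electronic energies in the gas phase, barriers from the reactant at its lowest located minimum; both levels on geometries from B3LYP-D3(BJ)/def2-SVP. This step's barrier reads 6.5 kcal/mol at B3LYP-D3(BJ)/def2-SVP and 4.6 kcal/mol at ωB97M-V/def2-TZVP, a move by -1.9 kcal/mol. The class's own record, 97 steps computed alike: a median move of -1.6 kcal/mol, eight of ten from -2.3 kcal/mol to -1.4 kcal/mol: this step lies inside that span. Add the class's median to a barrier at B3LYP-D3(BJ)/def2-SVP: in eight of ten or more of these steps the sum lay within 0.7 kcal/mol of the barrier at ωB97M-V/def2-TZVP; on a next step of the class allow for as much. This step's own sum, 4.9 kcal/mol, misses its barrier at ωB97M-V/def2-TZVP by 0.3 kcal/mol: within the allowance; with nothing added the two barriers lie 1.9 kcal/mol apart; this step is one of the 97 steps counted.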